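Seeing `CCC(=O)/[CH:7]=[CH:5]/[CH:1]=[CH:9]\[CH:8]=[C:2]=[O:3]>>CCC(=O)[C@@H:7]1[CH:5]=[CH:1][CH:9]=[CH:8][C:2]1=[O:3]`, the forecaster thought of a ring closure of a conjugated chain. As drawn, from left to right, this step is a six-electron ring closure of a dienylketene to a cyclohexa-2,4-dienone.

Read along its chain, the reactant has C7, C5, C1, C9, C8 and C2 in a row, with double bonds at C5-C7, C1-C9 and C2-C8. The central double bond, C1-C9, is drawn cis, with C5 and C8 on the same side. The atom C2 is the central carbon of the ketene and carries O3 through its second double bond. At the other end of the chain, C7 holds one hydrogen and the acyl group, a carbonyl bearing an ethyl group. That carbonyl and its ethyl group stand outside the ring and take no part in the bonds that change. The product `CCC(=O)[C@@H:7]1[CH:5]=[CH:1][CH:9]=[CH:8][C:2]1=[O:3]` holds a six-membered ring. The new bond C2-C7 closes the chain. C1-C5 rises to a double bond, and C8-C9 rises to a double bond. C1-C9, C2-C8 and C5-C7 each drop to a single bond. C7 becomes a stereocentre, and C2 ends as the ketone carbon of the ring.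

The forecaster reasoned that a closure through a ketene terminus should be markedly easier than that of a plain hexatriene. It thought the central ketene carbon highly electrophilic. It expected charge transfer from the diene end of the chain to help the terminus approach. The acyl group on C7 should withdraw electron density from that end, and that would slightly counteract the help. The forecaster argued that conjugation of the same group with the chain should also spread charge in a partly polarized transition state. It reasoned that the s-cis arrangement should keep that conjugation during the twist of C7 out of plane. It concluded that the barrier should lie somewhat under the value for a plain hexatriene. Since the closure should release energy and the ketene carbon should react at long range, the forecaster expected an early transition state. It also expected C2-C7 to be still long there.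

The calculation follows the path through the transition state in which the carbonyl of the acyl group on C7 is s-cis to the reacting C5-C7 double bond. The path runs in one stage. Energies are given in electronic energy at ωB97X-D/def2-SVP//B3LYP-D3(BJ)/def2-SVP in the gas phase, unless something else is named, and a barrier is counted from the reactant at its lowest located minimum. The climb to that transition state comes to a 12.6 kcal/mol barrier in electronic energy above the reactant at its lowest located minimum at ωB97X-D/def2-SVP//B3LYP-D3(BJ)/def2-SVP in the gas phase. The blind forecast of 14.0 kcal/mol for the barrier in electronic energy above the reactant at its lowest located minimum at ωB97X-D/def2-SVP//B3LYP-D3(BJ)/def2-SVP in the gas phase was 1.4 kcal/mol too high, which counts as a hit. Across the whole step, the balance is a reaction energy of -22.7 kcal/mol in electronic energy between the separate, relaxed molecules of the two sides at ωB97X-D/def2-SVP//B3LYP-D3(BJ)/def2-SVP in the gas phase.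

The geometry comes next, beginning with the new bond. The optimised transition state has a C2-C7 distance of 2.26 Å at the transition state. The forecast of 2.20 Å for C2-C7 was 0.06 Å too short, which counts as a hit. The path ends with a C2-C7 distance of 1.55 Å at the product end of the path.

By bond order is meant the Wiberg bond order in the IAO basis, by charge the IAO charge, at B3LYP-D3(BJ)/def2-SVP. The two ends of the new bond carry charges of opposite sign: the path opens with C2 with a charge of 0.45 e at the reactant end of the path and passes through C2 with a charge of 0.41 e at the transition state. At the other terminus, it opens with C7 with a charge of -0.22 e at the reactant end of the path and passes through C7 with a charge of -0.25 e at the transition state.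

The bond orders then follow the electrons around the chain. The forming bond shows a bond order of 0.26 for C2-C7, and C2-C7 has made 26% of its change in bond order. Two further bonds of the chain carry a bond order of 1.32 for C8-C9 and a bond order of 1.33 for C1-C5. The remaining three carry a bond order of 1.44 for C2-C8, a bond order of 1.50 for C9-C1 and a bond order of 1.48 for C5-C7. The carbon-oxygen bond of the ketene carries a bond order of 1.98 for C2-O3. As to where this saddle point lies along the path, the blind forecast that the transition state would be early holds: this is an early transition state.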